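The ethyl member: `CC[N:9]=[N+:4]=[N-:8].CS(=O)(=O)/[CH:3]=[CH:2]/C>>CC[N:9]1[N:4]=[N:8][C@H:3](S(C)(=O)=O)[C@H:2]1C`

The vinyl member: `C=C[N:9]=[N+:4]=[N-:8].CS(=O)(=O)/[CH:3]=[CH:2]/C>>C=C[N:9]1[N:4]=[N:8][C@@H:3](S(C)(=O)=O)[C@@H:2]1C`

Each of the two reactions drawn here, read from left to right, is a 1,3-dipolar cycloaddition of an azide to an alkene.

One group is swapped between these two structures: the ethyl member carries an ethyl group on N9 of the azide, and the vinyl member carries a vinyl group on that same nitrogen. The azide is a chain of three nitrogens, with N9 bearing the organic group, N4 in the middle with the formal plus charge and N8 at the end with the formal minus charge. The partner in both reactions is one alkene: C2 carries a methyl group, C3 carries a methylsulfonyl group, and a double bond joins C2 and C3. Two bonds form in each reaction. N9-C2 joins the substituted end of the azide to the methyl-bearing carbon, and N8-C3 joins the terminal nitrogen to the sulfonyl-bearing carbon. C2-C3 drops to a single bond, and so does N9-N4. The changed group sits directly on N9, an atom that gains a bond, and is attached to it through one of its carbons. Each product is a five-membered ring of N9, N4, N8, C3 and C2, with a double bond drawn between N4 and N8. The ring carries the ethyl or vinyl group on N9, the methyl group on C2 and the methylsulfonyl group on C3.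

At 1.0 kcal/mol or less a gap counts as too close to call; the zero of both barriers is the separated molecules; all barriers here are electronic energies from one level, B3LYP-D3(BJ)/def2-SVP; both media use one set of geometries, optimised in the gas phase.

The barriers in the gas phase are 7.8 kcal/mol for the ethyl member and 11.6 kcal/mol for the vinyl member: the ethyl member has the lower barrier, by 3.8 kcal/mol.

The ethyl member's barrier stands at 11.1 kcal/mol and the vinyl member's at 13.1 kcal/mol in a conductor-like polarizable continuum model of acetonitrile; between the two lies a gap of 2.0 kcal/mol, the ethyl member being the lower.

Set against the gas phase, the conductor-like model of acetonitrile moves the ethyl member's barrier by +3.3 kcal/mol and the vinyl member's by +1.5 kcal/mol; the vinyl member's barrier less the ethyl member's makes a gap of +3.8 kcal/mol before the change and of +2.0 kcal/mol after, a move of 1.8 kcal/mol.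

Among 837 counted pairs that 758 reactions of the class form, the sizes of the moves have these medians: 1.4 kcal/mol for a barrier, 0.5 kcal/mol for a gap; for eight of ten gaps the move is 1.1 kcal/mol or less; the order that is called in the gas phase, in 487 pairs, stands in the conductor-like model of acetonitrile in 389, is turned round in none and is too close to call in 98; this pair is among those counted.

When a further pair of the class is taken up, the gap in the gas phase stands for the gap in the conductor-like model of acetonitrile, give or take 1.1 kcal/mol in eight cases of ten; a barrier by itself moves by 1.4 kcal/mol in the median, at least twice as far as a gap (0.5 kcal/mol); none of these numbers says how accurate the continuum model is.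

Here the gap moves by 1.8 kcal/mol, which is beyond the allowance of 1.1 kcal/mol; the order of the two holds, with the ethyl member the lower in the gas phase as in the conductor-like model of acetonitrile.

How often such an estimate holds was counted on some computed cases of the class; for further cases it may hold less often.

With the geometries unchanged, a better level, ωB97M-V/def2-TZVP, gives gas-phase barriers of 15.3 kcal/mol for the ethyl member and 18.7 kcal/mol for the vinyl member.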